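Start with what the forecaster could see, and what it could not. It had the two structures, the bonds that change, the level and the medium. It had no energy, no length and no bond order from any calculation. You sit in the same seat now. Here is the step as drawn: `Cl[B:5](Cl)[CH2:3]/[CH:2]=[CH:8]/c1ccncc1>>Cl[B:5](Cl)[C@@H:8](c1ccncc1)[CH:2]=[CH2:3]`.

As drawn, from left to right, this step is a 1,3-borotropic shift of an allylboron compound.

What can you read off the drawing? In the reactant B5 carries two chlorine atoms and is bonded to the methylene carbon C3. C3 is joined to C2, and C2 is double-bonded to C8, which bears a pyridine ring through the ring carbon opposite the nitrogen. In the product B5 sits on C8, and C3 is the end carbon of a terminal alkene. So B5-C8 forms and B5-C3 breaks. C2-C8 drops to a single bond and C3-C2 rises to a double bond.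

What would somebody make of this from the structures alone? The forecaster pictured boron sliding along the allyl unit with no charged intermediate. It reasoned that the two chlorine atoms would donate into the empty orbital of boron and make it a less eager acceptor. That should push the barrier up somewhat. It argued that the pyridyl ring at C8 should take up partial negative charge from the allyl fragment, which would partly offset the chlorine effect. The barrier was expected to come from weighing the one effect against the other. The forecaster expected the step to be uphill, since the double bond would lose its conjugation with the ring and the alkene would become terminal. It concluded that the transition state should lie on the product side of the path, which would make it late. For the geometry, the forecaster expected both partial bonds from boron to carbon to be stretched beyond a normal single bond. It reasoned that a late transition state would leave the breaking bond to C3 somewhat longer than the forming bond to C8.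

Now to the calculation, and first to the height of the climb. Energies are given in electronic energy at ωB97M-V/def2-TZVP//B3LYP-D3(BJ)/def2-SVP in the gas phase and a barrier is counted from the minimum at the reactant end of the path, unless something else is named. The barrier in electronic energy above the minimum at the reactant end of the path in the gas phase, always with the saddle point and the minima on both sides as optimised at B3LYP-D3(BJ)/def2-SVP, comes to 26.0 kcal/mol at B3LYP-D3(BJ)/def2-SVP, 27.5 kcal/mol at B3LYP-D3(BJ)/def2-TZVP, 21.6 kcal/mol at PBE0-D3(BJ)/def2-TZVP, 24.0 kcal/mol at ωB97X-D/6-311+G(d,p) and 22.5 kcal/mol at ωB97M-V/def2-TZVP. The blind forecast of 22.0 kcal/mol for the barrier in electronic energy above the minimum at the reactant end of the path at ωB97M-V/def2-TZVP//B3LYP-D3(BJ)/def2-SVP in the gas phase turned out 0.5 kcal/mol too low, which counts as a hit. For the step as a whole, the calculation has a 4.9 kcal/mol reaction energy in electronic energy between the minima at the two ends of the path at ωB97M-V/def2-TZVP//B3LYP-D3(BJ)/def2-SVP in the gas phase.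

What of the bond being made? Your reference is B5-C8 measuring 1.58 Å at the product end of the path. Next comes B5-C8 measuring 1.77 Å at the transition state. The forecast of 2.08 Å for B5-C8 turned out 0.31 Å too long.

And the bond that goes? You start from B5-C3 measuring 1.57 Å at the reactant end of the path. The saddle point shows B5-C3 measuring 1.89 Å at the transition state. The forecast of 2.15 Å for B5-C3 turned out 0.26 Å too long.

By bond order is meant the Wiberg bond order in the IAO basis, by charge the IAO charge, at B3LYP-D3(BJ)/def2-SVP. With that settled, how far have the bonds come at the saddle point? The two bonds to boron show a B5-C8 bond order of 0.62 at the transition state and a B5-C3 bond order of 0.52. Inside the allyl unit you find a C3-C2 bond order of 1.34 and a C2-C8 bond order of 1.17. B5-C8 has made 65% of its change in bond order, and B5-C3 has made 48% of its change in bond order. On average the two forming and breaking bonds stand at 56% of their change in bond order. The calculation adds a synchronicity of 0.85 at the transition state. At the transition state, B5-C8 is further along than B5-C3. Along the path the bonds change in one stage. The blind forecast that the transition state would be late does not hold: the transition state is central.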